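`C/[N:6]=[N+:8](\C)[N-:2]c1ccccc1.Br[C:7]#[CH:9]>>C[N:6]1[N:8](C)[N:2](c2ccccc2)[C:7](Br)=[CH:9]1`

`CN(C)C(=O)[N-:2]/[N+:8](C)=[N:6]/C.Br[C:7]#[CH:9]>>CN(C)C(=O)[N:2]1[N:8](C)[N:6](C)[CH:9]=[C:7]1Br`

As drawn, from left to right, either reaction is a 1,3-dipolar cycloaddition of an azimine to an alkyne.

The phenyl member and the dimethylcarbamoyl member share one alkyne, bromoacetylene, which carries bromine on C7 and hydrogen on C9, and one azimine skeleton, a chain of three nitrogen atoms running N6, N8, N2. A methyl group sits on N6 and another on N8. The chain is drawn with a double bond N6-N8, a positive formal charge on N8 and a negative formal charge on N2. In both reactions two bonds form: N6-C9 joins one end of the chain to the hydrogen-bearing alkyne carbon, and N2-C7 joins the other end to the bromine-bearing carbon. No bond breaks as drawn. N6-N8 drops to a single bond, and C9-C7, drawn triple in the alkyne, stands double in the product. The one group that is changed sits on N2, directly on an atom that gains a bond: in the phenyl member it is a phenyl ring attached through a ring carbon, in the dimethylcarbamoyl member a carbonyl carbon bearing a dimethylamino group. Each product is a neutral five-membered ring of N6, N8, N2, C7 and C9, with bromine on C7 and the changed group on N2.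

The numbers compared are electronic energies in the gas phase; no structure is optimised anew for either level: the geometries are those of B3LYP-D3(BJ)/def2-SVP; two barriers that lie 1.0 kcal/mol or less apart count as too close to call; the two barriers have the same kind of zero: the separated molecules. The phenyl member comes to a barrier of 11.0 kcal/mol at B3LYP-D3(BJ)/def2-SVP, the dimethylcarbamoyl member to one of 8.1 kcal/mol: the two lie 2.9 kcal/mol apart, and the dimethylcarbamoyl member has the lower barrier. For the phenyl member the barrier at B3LYP-D3(BJ)/def2-TZVP is 14.6 kcal/mol, for the dimethylcarbamoyl member it is 12.6 kcal/mol; the gap is 2.0 kcal/mol, and the lower barrier is the dimethylcarbamoyl member's. From B3LYP-D3(BJ)/def2-SVP to B3LYP-D3(BJ)/def2-TZVP the phenyl member's barrier moves by +3.6 kcal/mol and the dimethylcarbamoyl member's by +4.5 kcal/mol; the gap between the two, counted as the dimethylcarbamoyl member's barrier less the phenyl member's, changes from -2.9 kcal/mol to -2.0 kcal/mol, by 0.9 kcal/mol. Over 532 counted pairs, made of 359 reactions of this class, 5.1 kcal/mol is the median size of a barrier's move and 0.6 kcal/mol that of a gap's; eight of ten gaps move by 1.4 kcal/mol or less; 355 of the pairs have a gap that is called at B3LYP-D3(BJ)/def2-SVP: at B3LYP-D3(BJ)/def2-TZVP the order is kept in 311 of these, turned round in none and too close to call in 44; this pair is one of those counted. Should a further pair of this class come up, carry the gap over from B3LYP-D3(BJ)/def2-SVP to B3LYP-D3(BJ)/def2-TZVP unchanged and allow 1.4 kcal/mol, which covers eight cases of ten; a barrier by itself moves by 5.1 kcal/mol in the median, at least twice as far as a gap (0.6 kcal/mol); what is counted is what the change of level does to a pair's gap, not the error of either level. This pair's own move of the gap, 0.9 kcal/mol, lies within the 1.4 kcal/mol that covers eight cases of ten; the pair's order holds: the dimethylcarbamoyl member has the lower barrier at B3LYP-D3(BJ)/def2-SVP and at B3LYP-D3(BJ)/def2-TZVP.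

How often such an estimate holds was counted on some computed cases of the class; for further cases it may hold less often.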